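Student: How much does the barrier of this step depend on the level of theory?

Tutor: Start from the bonds in `C[C:6]#[C:1][C@@H:4](C1OCCO1)[O:3][S:7]C>>C[C:6](=[C:1]=[CH:4]C1OCCO1)[S@@:7](C)=[O:3]`: C6-S7 has to form and C4-O3 has to break. Now read the left side atom by atom. S7 carries a methyl group and is bonded to O3, and O3 is bonded to C4. C4 also bears a ring of five atoms, two of them oxygen, and is joined to C1. C1 is joined to C6 by a triple bond, and C6 carries the other methyl group. On the right side S7 is bonded to C6 and keeps its methyl group. O3-S7 rises to a double bond, and C1-C4 rises to a double bond. C6-C1, drawn triple on the left, is drawn double on the right, so C6, C1 and C4 form a chain with two adjacent double bonds. The step drawn here, read from left to right, is a [2,3]-sigmatropic rearrangement of a propargylic sulfenate to an allenyl sulfoxide. At the saddle point the reacting atoms C6, C1, C4, O3 and S7 form a ring of five atoms.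

The saddle point and the minima on both sides were optimised at B3LYP-D3(BJ)/def2-SVP, the geometry's own level. Every other level is a single point on those geometries. Your question then splits in three. What does going to each other level do to the barrier? How high is the barrier at each level? And what is the reaction energy at each? Unless something else is named, barriers are counted from the reactant at its lowest located minimum and given in electronic energy, in the gas phase, at B3LYP-D3(BJ)/def2-SVP.

Take the shifts in turn, beginning with the two levels that bear the plain name of the functional. For the one, from B3LYP-D3(BJ)/def2-SVP to B3LYP/6-31G(d)//B3LYP-D3(BJ)/def2-SVP the barrier, counted from the reactant at its lowest located minimum, moves by 0.8 kcal/mol: the two values count as about the same; both barriers are in electronic energy in the gas phase. For the other, from B3LYP-D3(BJ)/def2-SVP to B3LYP/def2-SVP//B3LYP-D3(BJ)/def2-SVP the barrier, counted from the reactant at its lowest located minimum, rises by 2.8 kcal/mol; both barriers are in electronic energy in the gas phase. Then comes the level that keeps the name of the geometry's own level and changes its basis set: from B3LYP-D3(BJ)/def2-SVP to B3LYP-D3(BJ)/def2-TZVP//B3LYP-D3(BJ)/def2-SVP the barrier, counted from the reactant at its lowest located minimum, falls by 6.2 kcal/mol; both barriers are in electronic energy in the gas phase. Two further levels remain, and they share one basis set. With the one, from B3LYP-D3(BJ)/def2-SVP to M06-2X/6-311+G(d,p)//B3LYP-D3(BJ)/def2-SVP the barrier, counted from the reactant at its lowest located minimum, rises by 6.4 kcal/mol; both barriers are in electronic energy in the gas phase. With the other, from B3LYP-D3(BJ)/def2-SVP to ωB97X-D/6-311+G(d,p)//B3LYP-D3(BJ)/def2-SVP the barrier, counted from the reactant at its lowest located minimum, rises by 4.2 kcal/mol; both barriers are in electronic energy in the gas phase.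

Now the barriers themselves. With the saddle point and the minima on both sides kept as optimised at B3LYP-D3(BJ)/def2-SVP, the barrier in electronic energy above the reactant at its lowest located minimum in the gas phase comes to 21.9 kcal/mol at B3LYP-D3(BJ)/def2-SVP, 22.7 kcal/mol at B3LYP/6-31G(d), 24.7 kcal/mol at B3LYP/def2-SVP, 15.7 kcal/mol at B3LYP-D3(BJ)/def2-TZVP, 28.3 kcal/mol at M06-2X/6-311+G(d,p) and 26.1 kcal/mol at ωB97X-D/6-311+G(d,p).

What remains is the energy of `CC(=C=CC1OCCO1)[S@@](C)=O` set against `CC#C[C@H](OSC)C1OCCO1`, in the same order of levels. The step comes with a reaction energy of 4.7 kcal/mol at B3LYP-D3(BJ)/def2-SVP in the gas phase, in electronic energy, between the reactant and the product, each at its lowest located minimum. Next stands a reaction energy of 4.6 kcal/mol at B3LYP/6-31G(d)//B3LYP-D3(BJ)/def2-SVP in the gas phase, in electronic energy, between the reactant and the product, each at its lowest located minimum. Beside it stands a reaction energy of 7.5 kcal/mol at B3LYP/def2-SVP//B3LYP-D3(BJ)/def2-SVP in the gas phase, in electronic energy, between the reactant and the product, each at its lowest located minimum. After that comes a reaction energy of -7.2 kcal/mol at B3LYP-D3(BJ)/def2-TZVP//B3LYP-D3(BJ)/def2-SVP in the gas phase, in electronic energy, between the reactant and the product, each at its lowest located minimum. Then there is a reaction energy of 8.4 kcal/mol at M06-2X/6-311+G(d,p)//B3LYP-D3(BJ)/def2-SVP in the gas phase, in electronic energy, between the reactant and the product, each at its lowest located minimum. The series closes with a reaction energy of 4.2 kcal/mol at ωB97X-D/6-311+G(d,p)//B3LYP-D3(BJ)/def2-SVP in the gas phase, in electronic energy, between the reactant and the product, each at its lowest located minimum. Outside that comparison, ωB97M-V/def2-TZVP, which benchmarks usually find more accurate, gives this step a barrier of 22.9 kcal/mol and a reaction energy of -2.7 kcal/mol on the same geometries. Whether the step is uphill or downhill therefore depends on the level.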